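`c1(ccc(cc1)S(=O)(=O)[C@@]1(C[CH2:1][N:2]([C:4](=[O:7])[N:3]2CCN(C[CH2:6]2)C(=O)C)[CH2:5]1)c1ccc(C(C(F)(F)F)(C(F)(F)F)O)cc1)F`
`c1cccc(CN2CCC[C@H](C2=O)N[C:12](=[O:8])[N:9]2[CH2:11]CC(N3Cc4ccccc4NC3=O)C[CH2:10]2)c1`

Ring methylene groups C1 and C5 flank N2 in `c1(ccc(cc1)S(=O)(=O)[C@@]1(C[CH2:1][N:2]([C:4](=[O:7])[N:3]2CCN(C[CH2:6]2)C(=O)C)[CH2:5]1)c1ccc(C(C(F)(F)F)(C(F)(F)F)O)cc1)F`, molecule A. N2 belongs to a pyrrolidine ring, and across the carbonyl C4-O7 sits N3 of a piperazine ring, with methylene C6 on it and an acetyl group on its far nitrogen.

Ring methylene groups C10 and C11 flank N9 in `c1cccc(CN2CCC[C@H](C2=O)N[C:12](=[O:8])[N:9]2[CH2:11]CC(N3Cc4ccccc4NC3=O)C[CH2:10]2)c1`, molecule B. N9 belongs to a piperidine ring, and the carbonyl C12-O8 also carries a nitrogen bearing a hydrogen, joined to a lactam ring with a benzyl group on its own nitrogen.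

The step, each time, is a turn around the bond from carbon to nitrogen in a urea. What's alike: each axis runs from a urea carbonyl carbon to a ring nitrogen with methylene neighbours on both sides. What differs: a pyrrolidine against a piperidine at the axis, and a partner nitrogen with two ring carbons in molecule A against a partner nitrogen with a hydrogen in molecule B. A neural network potential named OrbMol v2 gave both geometries and energies. Watch which ring methylene faces the oxygen at each end. Energies are gas-phase electronic energy, measured from the starting form. Start with a 5.5 kcal/mol barrier for molecule A. One starting conformer of each molecule was followed.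

The end of molecule A lies at 0.4 kcal/mol against the start, which counts as level. At the outset C1 of molecule A stands on the side of O7, and at the finish C5 does. At the outset the torsion O7-C4-N2-C1 of molecule A is about 5°, at the top 63°, at the finish about 145°. At the top the torsion O7-C4-N2-C5 of molecule A comes to -56°; it is about -130° at the outset and about -5° at the finish. At the top both groups on N2 of molecule A lean toward O7, one on each face of the carbonyl plane. C4-N2 of molecule A goes from 1.39 Å at the outset to 1.43 Å at the top and to 1.38 Å at the finish. The angle sum at N2 of molecule A moves from 343° through about 330° at the top to 353°. C4-O7 of molecule A keeps the value 1.22 Å from start to end. At the top C4-N3 of molecule A comes to 1.35 Å; it is 1.37 Å at the outset and 1.38 Å at the finish. The departure from flat about N3-C4 of molecule A goes from about 30° at the outset to about 5° at the top and to about 40° at the finish. The group joined through N3-C4 of molecule A turns as well. OrbMol v2 approximates ωB97M-V with def2-TZVPD.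

Now the piperidine case, which reaches a saddle point 10.7 kcal/mol above the start for molecule B. End minus start of molecule B comes to 0.7 kcal/mol, and the two count as level. At the outset C10 of molecule B stands on the side of O8, and at the finish C11 does. C12-N9 of molecule B is 1.37 Å at the outset, 1.43 Å at the top and 1.38 Å at the finish. Each molecule has one located transition state here, and more may exist.

Now set the pair side by side. The barrier of molecule B is 5.2 kcal/mol higher than that of molecule A. Keep the whole drawings in view when reading that gap: the sulfonyl and aryl groups on the pyrrolidine of molecule A, and the fused bicyclic urea on the piperidine of molecule B. The molecules differ in more than the groups beside the axis.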